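`C=[CH:1][N:7](C)[C:6](C)=O`

You have to make C6-H1 and break C1-H1 and N7-C6 here: `C=[CH:1][N:7](C)[C:6](C)=O>>C=[C:1]=[N:7]C.C[CH:6]=O`. A carbon-hydrogen bond forms, a carbon-hydrogen bond breaks, a carbon-nitrogen bond breaks and a carbon-nitrogen single bond becomes a double bond: this step and the other members of its class, steps that start from one molecule, taken from two public data sets and computed anew, share this pattern of bonds. The class takes in which changing bonds share an atom and leaves out all else in a structure; in size the members go up to 10 non-hydrogen atoms.

What is the starting molecule? It is a tertiary amide with three carbon groups on N7: a methyl group, the acetyl carbon C6, and C1, the inner carbon of a vinyl group. What sits at C1? H1, a double bond to the methylene end, and the single bond to N7. What sits at C6? A methyl group, a double bond to oxygen, and the single bond to N7. How far is H1 from its new partner? In the drawing it stands three bonds from C6, along the path through C1 and N7. At the saddle point C1, H1, C6 and N7 form a ring of four atoms. And what do you get? Two molecules. N7-C1 rises to a double bond, which gives a ketenimine: C1 now bears two double bonds, one to the methylene end and one to N7. The other molecule is acetaldehyde, where C6 now bears the former H1 as an aldehyde hydrogen beside its carbonyl oxygen.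

Both barriers count from the minimum at the reactant end of the path, at B3LYP-D3(BJ)/def2-SVP in the gas phase, with geometries and harmonic frequencies of that level; in this class one molecule passes through the saddle point. The energy that vibrations keep at absolute zero, the zero-point energy, differs between starting point and saddle point: that difference is added to the electronic barrier. With zero-point energy the barrier of this step reads 89.3 kcal/mol, in electronic energy 94.8 kcal/mol: they differ by the correction, -5.5 kcal/mol. Four in five of 83 counted steps of the class show a correction from -5.1 kcal/mol to -3.6 kcal/mol, median -4.1 kcal/mol; this step's correction lies under that range. The rule to carry over: electronic barrier less 4.1 kcal/mol gives the barrier with zero-point energy, within 1.0 kcal/mol for at least four in five counted steps. Here: 90.7 kcal/mol with the median correction, 89.3 kcal/mol by the calculation: 1.4 kcal/mol apart, outside the margin.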